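What barrier does this step have in each of two kinds of calculation, and what do I allow for on a next step like it?

Start with the drawing, `N#C[C:5]1=[N:1][C:9](=O)[NH:6]C1>>N#C[C:5]1([N:1]=[C:9]=O)C[NH:6]1`, and with the groups on its reacting atoms: a cyano group and a ring methylene group on C5, a carbonyl oxygen on C9, and a hydrogen and that same methylene group on N6. This step is classed by the bonds that change in it: a carbon-nitrogen bond forms, a carbon-nitrogen bond breaks, a carbon-nitrogen single bond becomes a double bond and a carbon-nitrogen double bond becomes a single bond; the other members are steps that start from one molecule, taken from a public data set and computed anew, that share this pattern. Membership goes by the changing bonds and by which of them share an atom, not by what else the molecule bears; the largest member has 10 non-hydrogen atoms.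

The reactant is a five-membered ring of three carbons and two nitrogens, running C5, N1, C9, N6 and the methylene carbon, with a double bond between C5 and N1. N1 carries no group of its own and is bonded only to C5 and C9. In the step, a new bond forms between N6 and C5, and the N6-C9 bond breaks. C5-N1 drops to a single bond, and C9-N1 rises to a double bond. At the saddle point the reacting atoms form a ring of four atoms. The product has a new three-membered ring of C5, N6 and the methylene carbon, and C5 now bears an isocyanate group, whose nitrogen is N1 and whose central carbon is C9.

The geometries come from B3LYP-D3(BJ)/def2-SVP; the barriers, electronic energies in the gas phase, count from the minimum at the reactant end of the path. The barrier of this step: 71.9 kcal/mol at B3LYP-D3(BJ)/def2-SVP; 70.9 kcal/mol at ωB97M-V/def2-TZVP; the move, -1.0 kcal/mol. Its class, 116 steps computed alike, has a median of -1.3 kcal/mol for that change, with eight of ten from -3.4 kcal/mol to +0.4 kcal/mol: this step lies inside that span. Here the allowance outweighs the class's median move, -1.3 kcal/mol; take the barrier at B3LYP-D3(BJ)/def2-SVP of a next step computed alike and add the median of its class; the barrier at ωB97M-V/def2-TZVP should lie within 2.1 kcal/mol of that: eight of ten or more of the counted steps lay inside. 1.0 kcal/mol is this step's miss with nothing added, 0.3 kcal/mol its miss with the median added (71.9 kcal/mol gives 70.6 kcal/mol, against 70.9 kcal/mol at ωB97M-V/def2-TZVP); the second is within the allowance. This step is itself among the 116 steps counted.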